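Faced with `CC([N:2](C[C@@H](O)COc1c2c([nH]cc2)ccc1)CC1CCCC1)(C)C.C[CH2:9][Br:1]>>CC(C)(C)[N@@+:2](CC1CCCC1)(C[C@@H](O)COc1cccc2[nH]ccc12)[CH2:9]C.[Br-:1]`, the forecaster thought of the lone pair on N2, which should attack C9 and expel bromide. In kind, the step is a substitution of halide by a tertiary amine. The drawing puts a tert-butyl group, a cyclopentylmethyl group and a chain with a hydroxyl group on N2, and C9 carries a methyl group and Br1. What has to be known here? Three things: how high the barrier stands, and how long N2-C9 and C9-Br1 are at the transition state.

The forecaster reasoned that two neutral molecules would become a separating ion pair with nothing around them to ease the growing charge. It reasoned that this charge should cost energy. It also expected the three groups on N2 to resist a fourth carbon and to raise the barrier. The forecaster argued that the methyl group on C9 should add to that cost. The forecaster thought the hydroxyl group could reach the departing bromine and offset part of the cost. It argued that joining two species should add an entropic penalty to the free energy. For the breaking bond, the forecaster expected C9-Br1 to be stretched beyond its normal length, since bromide should be substantially expelled before the ion pair is stabilized. For the forming bond, it reasoned that N2-C9 should be partly formed and kept somewhat long by the groups on N2.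

How high, then, is the barrier? Values are gas-phase free energy (low modes after Grimme, at 298 K and 1 atm), measured from the separate molecules, if nothing else is said. Behind the energies and coordinates stands OrbMol v2 (a neural network potential). The step comes out with a barrier of 45.3 kcal/mol; the blind forecast of 37.0 kcal/mol for the barrier lies 8.3 kcal/mol under the calculated value. The barrier rests on a single starting conformer.

How much of each bond stands at the saddle point? GFN2-xTB provided the Wiberg bond orders and the charges. Here the calculation yields N2-C9 with a bond order of 0.32 in the transition state and C9-Br1 with a bond order of 0.53. How straight is the line through the three reacting atoms? They form an angle N2-C9-Br1 of 147° in the transition structure.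

Lengths need a reference on each side. Take the bond that breaks, C9-Br1. The computation shows a C9-Br1 length of 1.96 Å at the path's reactant end, against C9-Br1 at 2.59 Å at the saddle point. The guess of 2.58 Å for C9-Br1 is 0.01 Å shorter than the calculated value. And the bond that forms, N2-C9? The computed structures have N2-C9 at 1.52 Å at the path's end, against N2-C9 at 2.13 Å at the saddle. The guess of 2.08 Å for N2-C9 is 0.05 Å shorter than the calculated value. The potential mimics ωB97M-V in def2-TZVPD.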